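The case under review is the ring closure drawn as `NC(=O)[C:6](CCCC/[CH:5]=[CH:8]/[CH:4]=[CH2:9])=[CH2:2]>>NC(=O)[C@@:6]12CCCC[C@H:5]1[CH:8]=[CH:4][CH2:9][CH2:2]2`. On the left, C6 carries the primary amide group and is joined by a double bond to C2, a methylene end with no substituent. The same C6 also carries a chain of four methylene groups, and that chain ends at C5. C5 bears one hydrogen and is doubly bonded to C8, and this double bond is drawn trans. C8 is singly bonded to C4, and C4 is doubly bonded to C9, a second methylene end. The four carbons C5, C8, C4 and C9 thus make up a diene, and C6 and C2 make up an alkene in the same molecule, so the open chain holds both components of an intramolecular Diels-Alder reaction. The amide group stands on the alkene, and the diene carries the chain at C5 alone.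

The ends of the diene are C5 and C9; the ends of the alkene are C6 and C2. The drawn product pairs C5 with C6 and C9 with C2. C5-C6 forms, and this new bond closes a ring of six carbons with the four methylene groups of the chain. C9-C2 forms in the same step, and a second ring of six carbons closes. C2-C6 drops to a single bond, C8-C5 drops to a single bond, C9-C4 drops to a single bond, and C4-C8 rises to a double bond.

The product `NC(=O)[C@:6]12[CH2:2][CH2:9][CH:4]=[CH:8][C@@H:5]1CCCC2` is a bicycle of two six-membered rings that share the bond between C5 and C6. The amide group stands on the ring-fusion carbon C6, the hydrogen on the ring-fusion carbon C5, and the one carbon-carbon double bond lies between C8 and C4. The drawing fixes all of this; it gives no height for the barrier on the way there. How high is that barrier?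

Energies are electronic, at B3LYP-D3(BJ)/def2-SVP; the barrier is counted from the minimum at the reactant end of the path; each number in a solvent rests on single points at the gas-phase geometries and is set against the gas phase; 0.5 kcal/mol or less counts as about the same. The calculation finds for this closure a barrier of 17.6 kcal/mol in the gas phase. For acetonitrile, the conductor-like model lowers the barrier by 0.5 kcal/mol; SMD lowers it by 0.6 kcal/mol: the first counts as about the same as in the gas phase. For toluene, the conductor-like model lowers the barrier by 0.2 kcal/mol; SMD lowers it by 0.2 kcal/mol: both count as about the same as in the gas phase. In the conductor-like model the barrier comes out about the same in acetonitrile and in toluene: 0.3 kcal/mol apart. By charge is meant the IAO charge. The labelled atoms are the diene carbons C5, C8, C4 and C9 and the alkene carbons C6 and C2; C9-C2 and C5-C6 form, C4-C8 rises to a double bond, and C9-C4, C8-C5 and C2-C6 each drop to a single bond. At the transition state the labelled atoms bear about as much charge, signs aside, as at the reactant end of the path. Of every 100 steps computed alike whose labelled atoms bear about as much charge, signs aside, at the transition state, acetonitrile in the conductor-like model lowers the barrier in 46, leaves it about the same in 36 and raises it in 18: this step is one of the 36 with about the same barrier; in SMD acetonitrile lowers this step's barrier.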